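Here is today's step, and keep your eye on the labels: `C/[CH:6]=[CH:9]/CCC/[CH:3]=[C:4](\Cl)[CH:7]=[CH2:8]>>C[C@@H:6]1[CH2:8][CH:7]=[C:4](Cl)[C@H:3]2CCC[C@H:9]21`.

On seeing these structures the forecaster thought of the three-carbon chain between C3 and C9, and it reasoned that this chain would hold the two reacting parts close together.

The step drawn here, read from left to right, is an intramolecular Diels-Alder reaction.

What can you read off the drawing? On the left, C4-C3 and C8-C7 are the two double bonds of a four-carbon unit, with the chlorine on C4 and with C8 as a methylene end. C6-C9 is the third double bond, and C6 carries a methyl group. Three methylene carbons link C9 back to C3. Which bonds must change? C8-C6 and C3-C9 are the two new bonds. C4-C3, C8-C7 and C6-C9 each drop to a single bond, and C7-C4 rises to a double bond. On the right you see a five-membered ring fused to a six-membered ring.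

Now let the forecaster go on. How high should the climb be? The forecaster judged that the chain would reach the needed arrangement with ease. It expected the chain to trim the entropy cost of bringing the two parts together. The forecaster thought that the chlorine would mildly help the barrier. The forecaster concluded that the barrier would stay in the normal range.

And the two new bonds? The forecaster expected them to differ in length. It reasoned that the short chain would pull C3 and C9 close, so that C3-C9 would be the shorter and more advanced bond. C8-C6 should lag, since it would join the far end of the unit to the methyl-bearing C6.

What about the look of the saddle point? Both bonds should still be long there, and the double bonds should be largely intact. The forecaster concluded that the transition state would be central.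

Let us go to the calculation. The setting, unless another is named: free energy (harmonic, 1 M), ωB97M-V/def2-TZVP//B3LYP-D3(BJ)/def2-SVP, the gas phase, with a barrier measured from the minimum at the reactant end of the path.

How high is the climb? The calculation arrives at a barrier that comes to 30.3 kcal/mol in free energy (harmonic, 1 M) above the minimum at the reactant end of the path at ωB97M-V/def2-TZVP//B3LYP-D3(BJ)/def2-SVP in the gas phase. The blind forecast of 26.0 kcal/mol for the barrier in free energy (harmonic, 1 M) above the minimum at the reactant end of the path at ωB97M-V/def2-TZVP//B3LYP-D3(BJ)/def2-SVP in the gas phase was 4.3 kcal/mol too low. The step as a whole comes with a reaction energy of -33.2 kcal/mol in free energy (harmonic, 1 M) between the minima at the two ends of the path at ωB97M-V/def2-TZVP//B3LYP-D3(BJ)/def2-SVP in the gas phase.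

Now the saddle point itself, and you can take the new bonds one by one. Look at the bond to C6: the optimised structure has C8-C6 measuring 2.26 Å at the transition state. The forecast of 2.40 Å for C8-C6 was 0.14 Å too long, which counts as a hit. What about the bond that joins the ends of the chain? There you find C3-C9 measuring 2.25 Å. The forecast of 2.15 Å for C3-C9 was 0.10 Å too short, which counts as a hit. For comparison, the path closes with C8-C6 measuring 1.54 Å at the product end of the path and C3-C9 measuring 1.55 Å.

Now a second yardstick. The bond orders are of Wiberg's kind, in the IAO basis and the charges are IAO charges, at B3LYP-D3(BJ)/def2-SVP. Of the double bonds drawn on the left, the saddle point has C8-C7 with a bond order of 1.52 at the transition state, C4-C3 with a bond order of 1.46 and C6-C9 with a bond order of 1.50. The bond in the middle of the four-carbon unit comes in as C7-C4 with a bond order of 1.35. The new bonds appear as C8-C6 with a bond order of 0.36 and C3-C9 with a bond order of 0.34.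

How does the change run? Along the path the bonds change in one stage. At the transition state, C8-C6 and C3-C9 are about equally far along. How far have the new bonds come? C8-C6 stands at 36% of its change in bond order at the transition state, and C3-C9 stands at 35% of its change in bond order. On average the two forming bonds stand at 35% of their change in bond order. The blind forecast that the transition state would be central does not hold: the transition state is early.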